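The bonds that have to be made and broken carry their atom labels in this drawing: `COc1ccc(-[n:1]2[n:7][c:9](C)[o:5][c:3]2=O)cc1>>COc1ccc([N-:1][N+:7]#[C:9]C)cc1.O=[C:3]=[O:5]`. The step drawn here, read from left to right, is a loss of carbon dioxide from a 1,3,4-oxadiazol-2(3H)-one to a nitrile imine. Two ring bonds have to break, C9-O5 and N1-C3. Every other link between labelled atoms stands on both sides of the arrow, so the making of bonds happens inside links that are already there: C9-N7 rises to a triple bond and C3-O5 rises to a double bond.

The starting material, `COc1ccc(-[n:1]2[n:7][c:9](C)[o:5][c:3]2=O)cc1`, is one five-membered heterocycle carrying an aryl group on a ring nitrogen. Going round the ring by label, N1 is joined to N7, N7 to C9, C9 to O5, O5 to C3, and C3 back to N1. N1 bears the aryl group, a benzene ring with a methoxy group para to that nitrogen. C9 bears a methyl group and sits between N7 and O5. C3 is the carbonyl carbon: it bears an oxygen outside the ring and sits between O5 and N1. N7 and O5 carry no substituent, and no ring atom carries hydrogen.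

The right side of the arrow has two molecules, `C[C:9]#[N+:7][N-:1]c1ccc(OC)cc1` and `O=[C:3]=[O:5]`. The first is an open chain with the aryl group at one end and the methyl group at the other: N1 now bears a formal negative charge, N7 a formal positive charge, and C9 keeps its methyl group on the end of the new triple bond. The second is carbon dioxide, with C3 double-bonded to O5 and to its old carbonyl oxygen. The methoxy group and the benzene ring are drawn the same on both sides.

B3LYP-D3(BJ)/def2-SVP, gas phase, for energies, geometries and harmonic frequencies alike; in this class one molecule passes through the saddle point, and both barriers count from the reactant at its lowest located minimum. Added here is the change in zero-point energy, the energy that a molecule's vibrations keep even at absolute zero. In electronic energy 54.6 kcal/mol, with zero-point energy 50.9 kcal/mol: this reaction's correction comes to -3.7 kcal/mol. Over 83 counted reactions of the class: a median of -3.3 kcal/mol, -3.6 kcal/mol to -3.0 kcal/mol for four in five. A margin of 0.3 kcal/mol around the electronic barrier less 3.3 kcal/mol took in at least four in five of these reactions: keep it for a further reaction. What the median correction gives here, 51.3 kcal/mol, misses the computed 50.9 kcal/mol by 0.4 kcal/mol: outside the margin.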